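`CO[C:4]#[CH:6].C[S:1][OH:7]>>CO/[CH:4]=[CH:6]/[S@:1](C)=[O:7]`

`FC(F)(F)[C:4]#[CH:6].C[S:1][OH:7]>>C[S@@:1](/[CH:6]=[CH:4]/C(F)(F)F)=[O:7]`

Taken from left to right as drawn, the one reaction is a syn addition of a sulfenic acid to an alkyne over five centres, giving the vinyl sulfoxide and so is the other.

Both the methoxy member and the trifluoromethyl member take the same partner on the left-hand side, the sulfenic acid, with a methyl group on S1 and the hydrogen H7 on O7. Beside it stands a terminal alkyne with its triple bond between C4 and C6, and C6 carrying a hydrogen. The right-hand side of each is one molecule, a vinyl sulfoxide. Its new bonds are C4-H7 and C6-S1; O7-H7 is gone. C4-C6 is a double bond there, and the sulfur-oxygen bond is drawn double. The one change between the members is the group on C4: a methoxy group, joined through its oxygen, in the methoxy member, and a trifluoromethyl group, joined through its carbon, in the trifluoromethyl member. On both sides of each reaction that group sits directly on C4, an atom whose bonds change, and next to C6.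

The level B3LYP-D3(BJ)/def2-SVP and electronic energy are common to the four reaction energies; lower means more negative or less positive, and a lower member is named only where the two differ by more than 1.0 kcal/mol; both reaction energies are defined alike: the difference between the separate, relaxed molecules of the two sides, with the left-hand side subtracted; the structures of reactants and products were optimised once, in the gas phase, and both media use them.

In the gas phase, -36.0 kcal/mol is computed as the reaction energy of the methoxy member, -32.3 kcal/mol as that of the trifluoromethyl member; the two differ by 3.7 kcal/mol, with the methoxy member the lower.

The reaction energies in a conductor-like polarizable continuum model of toluene are -35.6 kcal/mol (the methoxy member) and -32.5 kcal/mol (the trifluoromethyl member); the two differ by 3.1 kcal/mol, with the methoxy member the lower.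

Run the trifluoromethyl member's reaction forwards and the methoxy member's backwards, on paper: the energy of that exchange is the trifluoromethyl member's reaction energy less the methoxy member's.

Between the gas phase and the conductor-like model of toluene the shifts in reaction energy are +0.4 kcal/mol for the methoxy member, -0.2 kcal/mol for the trifluoromethyl member; with its sign, the difference is +3.7 kcal/mol before and +3.1 kcal/mol after the change, 0.6 kcal/mol apart.

The count for this class covers 217 pairs built from 172 reactions: 0.3 kcal/mol is the median size of a difference's change, 0.5 kcal/mol that of a reaction energy's shift; in eight pairs out of ten the change is 0.5 kcal/mol or less; 144 pairs can be ranked in the gas phase, and in the conductor-like model of toluene the ranking is unchanged in 137, reversed in none and lost, as too close, in 7; this pair is part of that count.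

For a pair of the class that was not counted, the difference in the gas phase serves as the estimate in the conductor-like model of toluene, to within 0.5 kcal/mol eight times out of ten; the lower member stays the lower in 137 of 144 pairs that can be ranked; one reaction energy alone shifts by 0.5 kcal/mol in the median, more than the 0.3 kcal/mol of a difference but short of double; the accuracy of the continuum model is not what these counts test.

This pair: a change of 0.6 kcal/mol in the difference, outside the 0.5 kcal/mol that covers eight pairs in ten; and the methoxy member keeps the lower reaction energy from the gas phase to the conductor-like model of toluene.

How often such an estimate holds was counted on some computed cases of the class; for further cases it may hold less often.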